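The fluoro member: `C[C:6](=[O:8])[CH:5]=[C:10]=[O:4].FC[CH:3]=[O:9]>>C[C:6]1=[CH:5][C:10](=[O:4])[O:9][C@@H:3](CF)[O:8]1`. The methoxymethyl member: `C[C:6](=[O:8])[CH:5]=[C:10]=[O:4].COCC[CH:3]=[O:9]>>COCC[C@@H:3]1[O:8][C:6](C)=[CH:5][C:10](=[O:4])[O:9]1`. The two reactions shown share their class: either one, taken from left to right as drawn, is a [4+2] cycloaddition of an alpha-oxoketene with a carbonyl compound to a 1,3-dioxin-4-one.

The single change between the two reactions lies in the aldehyde: the fluoro member carries a fluorine atom where the methoxymethyl member carries a methoxymethyl group. Each of these stands one carbon away from C3, on the methylene carbon bonded to it. On the left-hand side of each reaction stand two molecules. One is the same alpha-oxoketene in both members, with a double bond between C6 and O8 and a double bond between C5 and C10; the other is the aldehyde, with its double bond between C3 and O9. On the right-hand side stands a single molecule, built around a six-membered ring with two ring oxygen atoms. The new bonds are O8-C3 and C10-O9. C3-O9, O8-C6 and C5-C10 each drop to a single bond, and C6-C5 rises to a double bond. On the right-hand side, the methylene carbon that bears the changed group is attached to ring atom C3, which stands between O8 and O9.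

Either member's reaction energy is a difference between the separate, relaxed molecules of the two sides: right-hand side less left-hand side; neither the kind of energy nor the level changes: each number is an electronic reaction energy at B3LYP-D3(BJ)/def2-SVP; lower means more negative or less positive, and a lower member is named only where the two differ by more than 1.0 kcal/mol; in the solvent model no structure is relaxed again: reactants and products stand as optimised in the gas phase. In the gas phase, -35.4 kcal/mol is computed as the reaction energy of the fluoro member, -34.0 kcal/mol as that of the methoxymethyl member, so that the fluoro member lies 1.4 kcal/mol lower. In a conductor-like polarizable continuum model of toluene the fluoro member shows a reaction energy of -34.4 kcal/mol, the methoxymethyl member one of -33.2 kcal/mol; the difference comes to 1.2 kcal/mol, and the lower value belongs to the fluoro member. Run the methoxymethyl member's reaction forwards and the fluoro member's backwards, on paper: the energy of that exchange is the methoxymethyl member's reaction energy less the fluoro member's. Between the gas phase and the conductor-like model of toluene the shifts in reaction energy are +1.0 kcal/mol for the fluoro member, +0.8 kcal/mol for the methoxymethyl member; that takes the difference from +1.4 kcal/mol to +1.2 kcal/mol: a change of 0.2 kcal/mol. The count for this class covers 824 pairs built from 468 reactions: by size, reaction energies shift by 0.9 kcal/mol in the median and differences change by 0.3 kcal/mol; eight in ten differences change by no more than 0.6 kcal/mol; ranking is possible in the gas phase for 551 pairs: in the conductor-like model of toluene the ranking comes out the same in 524, opposite in none, too close to call in 27; this pair was itself counted. For a pair of the class that was not counted, carry the difference in the gas phase over unchanged; eight times out of ten the difference in the conductor-like model of toluene lies within 0.6 kcal/mol of that; the ranking is kept in 524 of 551 ranked pairs; for a single reaction energy the median shift is 0.9 kcal/mol, two times the difference's 0.3 kcal/mol or more; the accuracy of the continuum model is not what these counts test. In this pair the difference changes by 0.2 kcal/mol, within the rule's 0.6 kcal/mol; the fluoro member stays the lower member, in the gas phase and in the conductor-like model of toluene.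

How often such an estimate holds was counted on some computed cases of the class; for further cases it may hold less often.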